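The first structure is `CC(CN)C(C)(N)O`, and with labels it reads `C[C:8](N)([OH:5])[CH:4](C)[CH2:6]N`. It is an open-chain amino alcohol, drawn with neither a ring nor a formal charge. C8 has four neighbours: a methyl group, an amino group, the hydroxyl oxygen O5, which bears Ha, and the carbon C4. C4 in turn carries a methyl group, one hydrogen of its own and C6. C6 is a methylene carbon with a primary amino group on it, and H6 is one of its two hydrogens. To a synthetic chemist's eye, C8 is a carbon that holds nitrogen and oxygen side by side, with a three-carbon amine attached to it.

The labels are carried from one step into the next, so that an atom has one label throughout. Where a molecule has several like atoms, which of them gets the label is our convention, no finding. From the first structure to the last, by the labels: C8-Ha and O5-H6 are there at the end and were not at the start; O5-Ha, C8-C4 and H6-C6 were there at the start and are not at the end; C4-Ha forms and breaks again on the way.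

What does each of the two steps do to this skeleton? Which molecules stand on each side, and how high is each barrier?

The first step concerns four atoms: C8, O5, Ha and C4. In step 1 C4-Ha forms and O5-Ha and C8-C4 break. That divides the molecule in two. The product side is `CC(N)=O` and `CCCN`, with labels `C[C:8](N)=[O:5]` and `C[CH2:4][CH2:6]N`. In the amide, C8 keeps its methyl group and its amino group, and O5 is drawn with a double bond to it and bears no hydrogen. In the amine, C4 has Ha in the place where C8 was attached. C4 is now a methylene carbon between a methyl group and C6, and the amine is a straight chain of three carbons with the amino group on its terminal carbon. Both amino groups and both methyl groups are bonded as they were on the reactant side. At the saddle point the reacting atoms form a ring of four atoms.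

How high does this fragmentation stand?

A barrier counts from the side before its step, each molecule optimised on its own, and stands, like every energy here, at B3LYP-D3/TZVP in the gas phase; all are electronic energies, without zero-point or thermal corrections. A trained classifier tied each saddle point to its reaction in the RGD1 data set, which reports no path followed from any of them at a DFT level; the energies, at B3LYP-D3/TZVP, are the set's own; bond orders and charges are ours, at B3LYP-D3(BJ)/def2-SVP on its geometries.

For the splitting of the amino alcohol the calculation finds a barrier of 68.8 kcal/mol for step 1. Between its two sides stands a reaction energy of -7.8 kcal/mol for step 1. The way back has a reverse barrier of 76.6 kcal/mol for step 1.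

What does the four-membered ring look like at the top? The optimised geometry has lengths of 1.60 Å for C4-Ha and 1.15 Å for O5-Ha and 2.38 Å for C8-C4 at the saddle point of step 1. Distances are one measure of a bond, and there is a further one: bond orders are Wiberg bond orders in the IAO basis and charges are IAO charges, at B3LYP-D3(BJ)/def2-SVP on the data set's geometries. By that measure the ring shows a bond order of 0.26 for C4-Ha at the saddle point of step 1, a bond order of 0.46 for O5-Ha and a bond order of 0.23 for C8-C4. The carbon-oxygen bond that closes the ring comes with a bond order of 1.12 for C8-O5.

The second step has the amide `C[C:8](N)=[O:5]` and the amine `C[CH2:4][CH2:6]N` as its reactants. The amine is now read with two named hydrogens on neighbouring carbons, Ha on C4 and H6 on C6. The amide brings its carbonyl group, C8 and O5. In step 2 C8-Ha and O5-H6 form and Ha-C4 and H6-C6 break. The product side is `C/C=C/N` and `CC(N)O`, with labels `C/[CH:4]=[CH:6]/N` and `C[CH:8](N)[OH:5]`. In the enamine, C4 and C6 are joined by a double bond, drawn trans, with the methyl group on C4 and the amino group on C6. In the amino alcohol, C8 is a saturated carbon with four substituents: a methyl group, an amino group, Ha and a hydroxyl group made of O5 and the former H6. Read off the drawings, this is a hydrogen transfer from the carbon chain of the amine to the carbonyl group of the amide. The methyl groups and the amino groups are bonded as on the reactant side. At the saddle point the reacting atoms form a ring of six atoms: C8, O5, H6, C6, C4 and Ha.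

How high is this one? The computed answer is a barrier of 63.9 kcal/mol for step 2. Its two sides differ by a reaction energy of 25.1 kcal/mol for step 2. The reverse reaction faces a reverse barrier of 38.8 kcal/mol for step 2.

Where do the two hydrogens sit in the six-membered ring? The saddle point shows lengths of 1.30 Å for C8-Ha and 1.23 Å for O5-H6 and 1.42 Å for Ha-C4 and 1.37 Å for H6-C6 at the saddle point of step 2. The two forming bonds come with a bond order of 0.52 for C8-Ha and a bond order of 0.46 for O5-H6. The two breaking bonds have a bond order of 0.41 for Ha-C4 and a bond order of 0.43 for H6-C6. The two bonds between heavy atoms in the ring show a bond order of 1.30 for C6-C4 and a bond order of 1.23 for C8-O5.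

The numbers do not say that a molecule would take this road: the data set holds each step as an entry of its own, and the joining is ours: one entry's product side is the next entry's reactant side, and its energies in the two entries agree within 0.05 kcal/mol.

The next three statements place the sides and the top of this road on one common scale. In the middle one finds the products of step 1 lying 7.8 kcal/mol below the starting molecule. This chain ends 17.3 kcal/mol above the starting molecule. The highest point of this chain is the saddle point of step 1, 68.8 kcal/mol above the starting molecule.

The last two statements place the second saddle point on that scale and set the two barriers side by side. The products of step 1 lie 7.8 kcal/mol below the starting molecule; step 2's barrier is 63.9 kcal/mol; so its saddle point lies 56.1 kcal/mol above the starting molecule. The largest barrier, 68.8 kcal/mol, is step 1's, and no rise to a later saddle point is larger: judged by electronic energy, step 1 is the slowest step of this chain.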